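The forecaster had before it the two drawn structures, the list of bonds that change, and the level and medium of the calculation; no energy, length or bond order was available to it. The reactant is `C/C(N)=N/C(C)(C)N(C)C` and the product is `CC(C)=NC(C)(N)N(C)C`, and the labelled step reads `C/[C:3](N)=[N:2]/[C:5](C)(C)[N:6](C)C>>C[C:3](N)([N:2]=[C:5](C)C)[N:6](C)C`. In the reactant the dimethylamino nitrogen N6 sits on C5, a carbon that also bears two methyl groups and N2. In the product N6 sits on C3, which also bears a methyl group, an amino group and N2. Between the two pictures N6-C3 forms and C5-N6 breaks. C3-N2 drops to a single bond, and C5-N2 rises to a double bond. The four reacting atoms C3, N2, C5 and N6 make up a ring at the transition state.

The forecaster reasoned that a ring of this size would give the lone pair of N6 a poor approach to C3. It reasoned that the breaking of the bond at C5 would suffer from the same poor overlap, so the barrier should be high. The forecaster thought that the substituents would help somewhat, that C3 would accept the incoming nitrogen readily, and that the two methyl groups on C5 would support the developing imine carbon. The forecaster argued that the reactant would profit from delocalisation of the amino lone pair into the neighbouring double bond, and that the product would lack this. The product was therefore expected to lie above the reactant, and the transition state was expected to be late. Both partial bonds to N6 were expected to be stretched, with the forming one expected to be the shorter of the two.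

The geometry comes before the energies. At the saddle point the calculation gives 1.65 Å for N6-C3 and 1.83 Å for C5-N6 at the transition state. For the electronic description of these contacts, by bond order is meant the Wiberg bond order in the IAO basis, by charge the IAO charge, at B3LYP-D3(BJ)/def2-SVP on the data set's geometries. The calculation gives an N6-C3 bond order of 0.76 at the transition state and a C5-N6 bond order of 0.58. On how far each has come: N6-C3 has made 79% of its change in bond order, and C5-N6 has made 40% of its change in bond order. For the pair as a whole, the two forming and breaking bonds have made 60% of their change in bond order on average. The two bonds to N2 show a C3-N2 bond order of 1.11 and a C5-N2 bond order of 1.24.

As to the energies, what follows is electronic energy at B3LYP-D3/TZVP in the gas phase wherever nothing else is named, with each barrier counted from the reactant as the data set optimised it on its own. The RGD1 data set gives the energies, at B3LYP-D3/TZVP; ours, on the set's geometries, are the bond orders and charges, at B3LYP-D3(BJ)/def2-SVP; the set assigned the saddle point to this reaction with a trained classifier, and it reports no path followed from it at a DFT level. For the forward step the calculation gives a barrier in electronic energy at B3LYP-D3/TZVP in the gas phase (above the reactant as the data set optimised it on its own) that comes to 59.6 kcal/mol. The balance between the two sides is a 13.9 kcal/mol reaction energy in electronic energy at B3LYP-D3/TZVP in the gas phase (between the molecules of the two sides, each as the data set optimised it on its own). For the way back the calculation gives a reverse barrier in electronic energy at B3LYP-D3/TZVP in the gas phase (above the product as the data set optimised it on its own) that comes to 45.7 kcal/mol.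

The verdicts can now be taken item by item. On the height of the barrier: the blind forecast of 39.0 kcal/mol for the barrier in electronic energy at B3LYP-D3/TZVP in the gas phase (above the reactant as the data set optimised it on its own) was 20.6 kcal/mol too low. On the position of the saddle point: the blind forecast that the transition state would be late does not hold: this is a central transition state. On the forming bond: the blind forecast of 1.98 Å for N6-C3 at the transition state was 0.33 Å too long. On the breaking bond: the forecast of 2.08 Å for C5-N6 was 0.25 Å too long.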